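Read the two partners as drawn: `C[C:8](C)=[N+:6]=[N-:7]` and `CN(C)C(=O)C[C:4]#[CH:2]`. In the diazo compound, C8 carries two methyl groups and sits at the carbon end of the diazo unit, with N6 in the middle and N7 at the other end. In the alkyne, C2 carries a hydrogen, while C4 carries a methylene linked to the dimethylamide group. The step as drawn is `C[C:8](C)=[N+:6]=[N-:7].CN(C)C(=O)C[C:4]#[CH:2]>>CN(C)C(=O)C[C:4]1=[CH:2][N:7]=[N:6][C:8]1(C)C`.

As drawn, from left to right, this step is a 1,3-dipolar cycloaddition of a diazo compound to an alkyne.

C8-C4 and N7-C2 are the two new bonds, and they close a five-membered ring. C8-N6 drops to a single bond, and C2-C4 drops from a triple to a double bond. In the product, C8 is a saturated ring carbon that holds both methyl groups.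

The forecaster reasoned that the two methyl groups should make the diazo compound a strongly nucleophilic partner. It reasoned that the alkyne should be a poor electrophilic partner, because the methylene would insulate the amide group from the triple bond. The forecaster thought that C8 attacking C4 would be the electronically less natural pairing. It expected a barrier above that of the opposite orientation. The forecaster reasoned that trading two pi bonds for two sigma bonds should release energy. It expected the new ring to give back a part of that gain.

Now to the calculation. Unless something else is named, barriers are counted from the separated molecules and given in electronic energy, in the gas phase, at ωB97M-V/def2-TZVP//B3LYP-D3(BJ)/def2-SVP. The bare count gives a 10.9 kcal/mol barrier in electronic energy above the separated molecules at ωB97M-V/def2-TZVP//B3LYP-D3(BJ)/def2-SVP in the gas phase. On the height of this climb, the blind forecast of 16.0 kcal/mol for the barrier in electronic energy above the separated molecules at ωB97M-V/def2-TZVP//B3LYP-D3(BJ)/def2-SVP in the gas phase was 5.1 kcal/mol too high.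

One rung along stands a 12.4 kcal/mol barrier in electronic energy with zero-point energy above the separated molecules at ωB97M-V/def2-TZVP//B3LYP-D3(BJ)/def2-SVP in the gas phase. The next rung brings an 11.6 kcal/mol barrier in enthalpy above the separated molecules at ωB97M-V/def2-TZVP//B3LYP-D3(BJ)/def2-SVP in the gas phase. Then comes a 25.6 kcal/mol barrier in free energy (harmonic, 1 atm) above the separated molecules at ωB97M-V/def2-TZVP//B3LYP-D3(BJ)/def2-SVP in the gas phase. Another treatment of the soft vibrations gives a 26.1 kcal/mol barrier in free energy (low modes after Grimme, 1 atm) above the separated molecules at ωB97M-V/def2-TZVP//B3LYP-D3(BJ)/def2-SVP in the gas phase.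

For a dissolved species, the standard state of a free energy is a fixed reference concentration, the same for every partner. On that footing the calculation shows a 23.7 kcal/mol barrier in free energy (harmonic, 1 M) above the separated molecules at ωB97M-V/def2-TZVP//B3LYP-D3(BJ)/def2-SVP in the gas phase. Its companion figure is a 24.3 kcal/mol barrier in free energy (low modes after Grimme, 1 M) above the separated molecules at ωB97M-V/def2-TZVP//B3LYP-D3(BJ)/def2-SVP in the gas phase.

From where should the climb be counted? Counted from the complex of the two partners the barrier in electronic energy at B3LYP-D3(BJ)/def2-SVP in the gas phase is 8.8 kcal/mol higher than counted from the separated molecules. The depth of the complex is no sharp number here: in a double-zeta basis close partners borrow each other's basis functions, and that lowers both the complex and the transition state by a few kcal/mol against the separated molecules.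

The minimum at the reactant end of the path is a starting point of its own. From that minimum the climb comes out as a 17.4 kcal/mol barrier in electronic energy above the complex of the two partners at ωB97M-V/def2-TZVP//B3LYP-D3(BJ)/def2-SVP in the gas phase. Beside it stands a 19.6 kcal/mol barrier in free energy (low modes after Grimme, 1 atm) above the complex of the two partners at ωB97M-V/def2-TZVP//B3LYP-D3(BJ)/def2-SVP in the gas phase.

The step ends in the ring. The two sides differ by a reaction energy that comes to -62.0 kcal/mol in electronic energy between the separate, relaxed molecules of the two sides at ωB97M-V/def2-TZVP//B3LYP-D3(BJ)/def2-SVP in the gas phase. The blind forecast of -48.0 kcal/mol for the reaction energy in electronic energy between the separate, relaxed molecules of the two sides at ωB97M-V/def2-TZVP//B3LYP-D3(BJ)/def2-SVP in the gas phase was 14.0 kcal/mol too high. The path has a reaction energy that comes to -55.4 kcal/mol in electronic energy between the minima at the two ends of the path at ωB97M-V/def2-TZVP//B3LYP-D3(BJ)/def2-SVP in the gas phase. A second method gives a reaction energy that comes to -50.3 kcal/mol in electronic energy between the minima at the two ends of the path at B3LYP-D3(BJ)/def2-SVP in the gas phase.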